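Which groups sit on the reacting atoms? The step as drawn is `CO/[CH:3]=[CH:8]/[CH:5]=[CH2:2].CO/[CH:6]=[CH:7]/C=O>>CO[C@H:3]1[CH:8]=[CH:5][CH2:2][C@H:7](C=O)[C@H:6]1OC`. C3 carries a methoxy group and stands at one end of the chain C3, C8, C5, C2, and C2 is a methylene end. In the other molecule C6 carries a methoxy group and C7 a formyl group. The step drawn here, read from left to right, is a Diels-Alder reaction. What has to change? Two bonds form, C2-C7 and C3-C6, and the product holds a six-membered ring. C5-C8 rises to a double bond, while C2-C5, C8-C3 and C7-C6 each drop to a single bond. This saddle point is exo, with formyl as the reference group, and s-cis at the carbonyl group on C7.

How high should the climb be? The forecaster reasoned that the methoxy group on C3 would make C2 the most electron-rich carbon of the diene. The forecaster thought that the methoxy group on C6 would push back against the pull of the formyl group on C7. From the structures one would then expect C2 to pair naturally with C6. The forecaster reasoned that joining C2 to C7 would weaken the charge-transfer help at the saddle point. It concluded that the barrier should lie somewhat above that of a simple diene with an enal. And how far down should the step lead? The forecaster reasoned that trading two pi bonds for two new single bonds would be strongly downhill. It expected part of that gain to be given back as both methoxy groups lose their conjugation. It also expected some cost from two methoxy groups on neighbouring ring carbons.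

Before any number can be weighed, the terms of the count must be stated: unless something else is named, barriers are counted from the separated molecules and given in electronic energy, in the gas phase, at ωB97M-V/def2-TZVP//B3LYP-D3(BJ)/def2-SVP. On those terms the saddle point stands at a barrier of 23.9 kcal/mol above the separated molecules, in electronic energy at ωB97M-V/def2-TZVP//B3LYP-D3(BJ)/def2-SVP in the gas phase. The blind forecast of 22.0 kcal/mol for the barrier in electronic energy above the separated molecules at ωB97M-V/def2-TZVP//B3LYP-D3(BJ)/def2-SVP in the gas phase lies 1.9 kcal/mol under the calculated value and counts as a hit.

Is the separated pair the only sensible start? The partners also form a complex, and from that minimum the climb comes out as a barrier of 24.4 kcal/mol above the complex of the two partners, in electronic energy at ωB97M-V/def2-TZVP//B3LYP-D3(BJ)/def2-SVP in the gas phase. How far apart do the two zeros lie? Counted from the complex of the two partners the barrier in electronic energy at B3LYP-D3(BJ)/def2-SVP in the gas phase is 3.4 kcal/mol higher than counted from the separated molecules. Keep basis-set superposition in mind: with a double-zeta basis, partners that sit close use each other's basis functions, so the complex and the saddle point both come out a few kcal/mol too low relative to the separated molecules.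

What happens when the method is exchanged and the structures are kept? Level after level on the same structures (the saddle point and the minima on both sides, from B3LYP-D3(BJ)/def2-SVP), the barrier in electronic energy above the separated molecules in the gas phase reads 17.8 kcal/mol at B3LYP-D3(BJ)/def2-SVP, 17.5 kcal/mol at B3LYP-D3(BJ)/6-31G(d), 19.0 kcal/mol at M06-2X/6-31G(d), 19.9 kcal/mol at PBE0-D3(BJ)/def2-TZVP and 23.9 kcal/mol at ωB97M-V/def2-TZVP. Each reading can be set against the level that made the geometry. First, from B3LYP-D3(BJ)/def2-SVP to B3LYP-D3(BJ)/6-31G(d)//B3LYP-D3(BJ)/def2-SVP the barrier, counted from the separated molecules, moves by 0.3 kcal/mol: the two values count as about the same; both barriers are in electronic energy in the gas phase. Next, from B3LYP-D3(BJ)/def2-SVP to M06-2X/6-31G(d)//B3LYP-D3(BJ)/def2-SVP the barrier, counted from the separated molecules, rises by 1.2 kcal/mol; both barriers are in electronic energy in the gas phase. Then from B3LYP-D3(BJ)/def2-SVP to PBE0-D3(BJ)/def2-TZVP//B3LYP-D3(BJ)/def2-SVP the barrier, counted from the separated molecules, rises by 2.1 kcal/mol; both barriers are in electronic energy in the gas phase.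

What does a surrounding medium do to the count? The barrier, counted from the separated molecules, rises by 2.0 kcal/mol on the way from the gas phase into a conductor-like polarizable continuum model of toluene, at B3LYP-D3(BJ)/def2-SVP, in electronic energy, and the barrier, counted from the separated molecules, rises by 2.1 kcal/mol on the way from the gas phase into the SMD (solvation model based on density) continuum model of toluene, at B3LYP-D3(BJ)/def2-SVP, in electronic energy. The second solvent needs checking as well: the barrier, counted from the separated molecules, rises by 3.7 kcal/mol on the way from the gas phase into a conductor-like polarizable continuum model of acetonitrile, at B3LYP-D3(BJ)/def2-SVP, in electronic energy, and the barrier, counted from the separated molecules, rises by 3.5 kcal/mol on the way from the gas phase into the SMD (solvation model based on density) continuum model of acetonitrile, at B3LYP-D3(BJ)/def2-SVP, in electronic energy.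

Where does the step lead? The path ends with a -30.4 kcal/mol reaction energy between the minima at the two ends of the path, in electronic energy at ωB97M-V/def2-TZVP//B3LYP-D3(BJ)/def2-SVP in the gas phase. The geometry's method gives a -24.5 kcal/mol reaction energy between the minima at the two ends of the path, in electronic energy at B3LYP-D3(BJ)/def2-SVP in the gas phase. The calculation adds a -31.8 kcal/mol reaction energy between the separate, relaxed molecules of the two sides, in electronic energy at ωB97M-V/def2-TZVP//B3LYP-D3(BJ)/def2-SVP in the gas phase. The blind forecast of -29.0 kcal/mol for the reaction energy in electronic energy between the separate, relaxed molecules of the two sides at ωB97M-V/def2-TZVP//B3LYP-D3(BJ)/def2-SVP in the gas phase lies 2.8 kcal/mol over the calculated value.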